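Take this step with me, and read it from the structures: `C=[C:1](O)[C:8](=[O:3])[CH:2]=[C:6](N)N>>C=[C:1](O)[C:6](N)(N)[CH:2]=[C:8]=[O:3]`.

What comes to mind on seeing it? The forecaster thought of a shift, in which a carbon substituent would travel across an allylic frame from one end to the other. Now read the drawing with that in mind. C1 carries the hydroxyl group and a terminal methylene, and it is bonded to C8, the ketone carbon. C8 is joined through C2 to C6, which bears two amino groups. C1-C6 forms and C8-C1 breaks. C8-C2 rises to a double bond and C6-C2 drops to a single bond. You end with a ketene at C8 and O3, and with a saturated C6.

What would you make of that? The forecaster argued that C6 would be an awkward partner. The forecaster mistakenly took the amino groups to make C6 the donor end of the chain, and that end to be the poorest acceptor for an incoming carbon; in fact C6 is the electrophilic end of its double bond, and C2 the nucleophilic one. The forecaster judged that C1 could hardly offer a lobe to C8 and C6 at once. The forecaster reasoned that the product would give up the push-pull conjugation of the reactant, and that the step should run clearly uphill. The forecaster concluded that the barrier should be set by the supposedly poor acceptor and the awkward bridge. The forecaster inferred a late transition state, one resembling the product, because the product was expected to be the less stable end. The two partial bonds should have similar lengths, with C8-C1 somewhat the shorter.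

Now for the calculation. The path runs in one stage. Before any height, the convention: unless something else is named, an energy here is an electronic energy at ωB97M-V/def2-TZVP on geometries from B3LYP-D3(BJ)/def2-SVP in the gas phase, and a barrier is counted from the minimum at the reactant end of the path.

How high is the climb, then? Keeping the structures of the saddle point and of the minima on both sides as B3LYP-D3(BJ)/def2-SVP gave them, the barrier in electronic energy above the minimum at the reactant end of the path in the gas phase is 68.6 kcal/mol at B3LYP-D3(BJ)/def2-SVP, 68.5 kcal/mol at M06-2X/def2-TZVP and 68.1 kcal/mol at ωB97M-V/def2-TZVP. The blind forecast of 48.0 kcal/mol for the barrier in electronic energy above the minimum at the reactant end of the path at ωB97M-V/def2-TZVP//B3LYP-D3(BJ)/def2-SVP in the gas phase was 20.1 kcal/mol too low.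

And what does the whole step cost? The calculation arrives at a reaction energy in electronic energy between the minima at the two ends of the path at ωB97M-V/def2-TZVP//B3LYP-D3(BJ)/def2-SVP in the gas phase that comes to 25.6 kcal/mol.

Let us turn to the geometry, taking the bond that breaks. Here you have a C8-C1 distance of 1.52 Å at the reactant end of the path and then a C8-C1 distance of 2.01 Å at the transition state. The forecast of 2.05 Å for C8-C1 was 0.04 Å too long, which counts as a hit.

The forming bond comes next, with a C1-C6 distance of 1.54 Å at the product end of the path and a C1-C6 distance of 2.02 Å at the transition state. The forecast of 2.15 Å for C1-C6 was 0.13 Å too long, which counts as a hit. C1-C6 at the transition state, 2.02 Å, and C8-C1, 2.01 Å, are about the same.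

Lengths aside, what about the electrons? Here charges are IAO charges and bond orders are Wiberg bond orders in the IAO basis, at B3LYP-D3(BJ)/def2-SVP. For the two bonds that carry the shift, the optimised structure has a C1-C6 bond order of 0.43 at the transition state and a C8-C1 bond order of 0.38. Around the ketene end and along the chain you read a C8-C2 bond order of 1.58, a C8-O3 bond order of 1.81 and a C6-C2 bond order of 1.01.

Now the charges. On the travelling carbon you find C1 with a charge of 0.18 e at the reactant end of the path and C1 with a charge of 0.05 e at the transition state. The ketone carbon shows C8 with a charge of 0.31 e at the reactant end of the path and C8 with a charge of 0.35 e at the transition state.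

Back to the two bonds: how far has each come? C1-C6 has covered 45% of the way to its product bond order, and C8-C1 has covered 61% of the way to its product bond order. The two forming and breaking bonds have made 53% of their change in bond order on average. The blind forecast that the transition state would be late does not hold: the transition state is central.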